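Three substituents sit on the reacting atoms in `F/[CH:7]=[CH:1]/[CH:9]=[CH2:8].CC(=O)/[CH:6]=[CH:4]/C(F)(F)F>>CC(=O)[C@@H:6]1[C@H:7](F)[CH:1]=[CH:9][CH2:8][C@H:4]1C(F)(F)F`: a fluorine atom on C7, an acetyl group on C6 and a trifluoromethyl group on C4. As drawn, from left to right, this step is a Diels-Alder reaction. The left side holds two open-chain molecules. One is a fluorinated diene, the four-carbon chain C7, C1, C9, C8, with double bonds C1-C7 and C8-C9 joined through C9-C1; C8 is a methylene end. The other is the dienophile, whose double bond is C4-C6; its acetyl and trifluoromethyl groups stand trans across that bond as drawn. The right side holds one molecule, a six-membered carbon ring with the atoms in the order C6, C7, C1, C9, C8, C4. Two bonds form: C8-C4 joins the methylene end to the carbon bearing the trifluoromethyl group, and C7-C6 joins the carbon bearing fluorine to the carbon bearing the acetyl group. C1-C7, C8-C9 and C4-C6 each drop to a single bond, and C9-C1 rises to a double bond, the one double bond of the ring. In the product, C7, C6 and C4 are three neighbouring ring carbons, each drawn as a stereocentre with one hydrogen. The geometries come from B3LYP-D3(BJ)/def2-SVP and stay the same at both levels; each reaction energy is taken between the separate, relaxed molecules of the two sides; the comparison is of electronic energies in the gas phase. This step's reaction energy reads -48.8 kcal/mol at B3LYP-D3(BJ)/def2-SVP and -38.5 kcal/mol at B3LYP-D3(BJ)/def2-TZVP; that is a shift of +10.3 kcal/mol. In this class, with 4,069 steps counted, the shift has a median of +7.6 kcal/mol, eight of ten from +5.0 kcal/mol to +8.9 kcal/mol; this step, one of those counted, lies over that span. For a further step of this class, the reaction energy at B3LYP-D3(BJ)/def2-TZVP is estimated as the one at B3LYP-D3(BJ)/def2-SVP plus 7.6 kcal/mol, usually to within 2.6 kcal/mol, that span's farthest reach from its median; the margin is on the shift between the two levels alone, not on how accurate either level is. On this step: -48.8 kcal/mol plus 7.6 kcal/mol gives -41.2 kcal/mol, where B3LYP-D3(BJ)/def2-TZVP gives -38.5 kcal/mol; the two values lie 2.7 kcal/mol apart, outside the margin.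

How often such an estimate holds was counted on some computed cases of the class; for further cases it may hold less often.

On the same geometries the more reliable ωB97M-V/def2-TZVP gives this step a reaction energy of -49.0 kcal/mol.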